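I start with the drawings. Two ketenes, `O=[C:9]=[CH:4]F` and `C[CH:4]=[C:9]=O`, each meet the same aldehyde, `[O:1]=[CH:2]C1OCCO1`. The dioxolane ring sits on the aldehyde carbon C2. The one change sits on C4: a fluorine in the fluoro member, a methyl group in the methyl member. The group stands directly on a reacting atom. C4 is also bonded to C9, the central ketene carbon. Two bonds form, C4-C2 and C9-O1. The drawn product has a four-membered ring.

The forecaster reasoned that the approach of O1 to C9 would be the decisive event. It reasoned that a more electron-poor C9 would lower the barrier. The forecaster expected fluorine to pull density out of the cumulene and make C9 a better acceptor. The forecaster expected the methyl group to act as a donor and make the oxygen attack harder. It thought that C4-C2 would be the less demanding part of the step. The forecaster concluded that the fluoro member would have the lower barrier and guessed a figure for the gap.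

Unless something else is named, an energy here is an electronic energy at ωB97M-V/def2-TZVP on geometries from B3LYP-D3(BJ)/def2-SVP in the gas phase, and a barrier is counted from the separated molecules. On the two barriers, the blind forecast that the fluoro member would have the lower barrier holds: the barrier in electronic energy above the separated molecules at ωB97M-V/def2-TZVP//B3LYP-D3(BJ)/def2-SVP in the gas phase for the fluoro member, 10.1 kcal/mol, is lower than that for the methyl member, 18.6 kcal/mol. The blind forecast of 3.0 kcal/mol for the gap by which the fluoro member would lie below the other, both barriers taken in electronic energy above the separated molecules at ωB97M-V/def2-TZVP//B3LYP-D3(BJ)/def2-SVP in the gas phase, came out 5.5 kcal/mol too small. In the calculation, the barrier in electronic energy above the separated molecules at ωB97M-V/def2-TZVP//B3LYP-D3(BJ)/def2-SVP in the gas phase of the methyl member lies 8.5 kcal/mol above that of the fluoro member.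

Now I look at each transition state. By bond order is meant the Wiberg bond order in the IAO basis, at B3LYP-D3(BJ)/def2-SVP. The transition state is early in both members. The group stands on C4. The bond to ask about is C4-C2. The share of its change in bond order that C4-C2 has made at the transition state of the methyl member, 36%, is larger than that at the transition state of the fluoro member, 26%. Then I take C9-O1 and the mean of the two forming bonds. The two members are about the same in the mean share of their change in bond order that the two forming bonds have made and the share of its change in bond order that C9-O1 has made, all at the transition state. I stay with the methyl member and set its two forming bonds side by side. At the transition state of the methyl member, C4-C2 and C9-O1 are about equally far along.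

How evenly do the bonds change across the step? The synchronicity at the transition state of the methyl member, 0.93, is larger than that at the transition state of the fluoro member, 0.87. Where does each member end up? The reaction energy in electronic energy between the separate, relaxed molecules of the two sides at ωB97M-V/def2-TZVP//B3LYP-D3(BJ)/def2-SVP in the gas phase for the methyl member, -40.3 kcal/mol, is higher than that for the fluoro member, -50.4 kcal/mol. I close with the barriers at the level of the geometries. The barrier in electronic energy above the separated molecules at B3LYP-D3(BJ)/def2-SVP in the gas phase for the methyl member, 14.8 kcal/mol, is higher than that for the fluoro member, 5.8 kcal/mol.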